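As drawn, `C[Si:7](C)(C)[C@@H:8]1[CH:5]=[CH:3][C:1](C(=O)C(F)(F)F)=[CH:9]1>>C[Si:7](C)(C)[C@H:5]1[CH:8]=[CH:9][C:1](C(=O)C(F)(F)F)=[CH:3]1` carries a trimethylsilyl group and a trifluoroacetyl group on a five-membered carbon ring. On the left the silicon sits on C8, which also bears a hydrogen, and the ring neighbours of C8 are C5 and C9. The trifluoroacetyl group stands on C1, with C9 between it and C8. On the right the silicon sits on C5, with C3 between it and C1. Si7-C8 breaks and Si7-C5 forms. C8-C9 rises to a double bond and C3-C1 rises to a double bond. C5-C3 drops to a single bond and C1-C9 drops to a single bond.

The step drawn here, read from left to right, is a [1,5]-sigmatropic shift of a silyl group around a cyclopentadiene ring.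

From the structures one would expect a compact saddle point with the silicon above the ring. The forecaster pictured the silicon bridging C8 and C5 roughly symmetrically. The forecaster reasoned that such bridging should be easy for silicon with its long, polarizable bonds. It reasoned that the ring should hardly have to distort. The forecaster pictured some positive character on the migrating silicon and some negative character in the ring. The trifluoroacetyl group on C1 should take up that negative charge and should lower the barrier slightly. The forecaster reasoned that the two ends would be mirror images with identical electronic energies. The step should then be thermoneutral.

Barriers are counted from the reactant at its lowest located minimum; unless something else is named they are given in electronic energy, in the gas phase, at ωB97M-V/def2-TZVP//B3LYP-D3(BJ)/def2-SVP. The calculation gives a 12.4 kcal/mol barrier in electronic energy above the reactant at its lowest located minimum at ωB97M-V/def2-TZVP//B3LYP-D3(BJ)/def2-SVP in the gas phase. The blind forecast of 13.0 kcal/mol for the barrier in electronic energy above the reactant at its lowest located minimum at ωB97M-V/def2-TZVP//B3LYP-D3(BJ)/def2-SVP in the gas phase lies 0.6 kcal/mol over the calculated value and counts as a hit.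

Zero-point energy is the next term, and with it the saddle point stands at a 12.5 kcal/mol barrier in electronic energy with zero-point energy above the reactant at its lowest located minimum at ωB97M-V/def2-TZVP//B3LYP-D3(BJ)/def2-SVP in the gas phase. Counted as a shift, going from electronic energy to electronic energy with zero-point energy at B3LYP-D3(BJ)/def2-SVP in the gas phase moves the barrier, counted from the reactant at its lowest located minimum, by 0.1 kcal/mol, which counts as about the same. Enthalpy comes next, with an 11.9 kcal/mol barrier in enthalpy above the reactant at its lowest located minimum at ωB97M-V/def2-TZVP//B3LYP-D3(BJ)/def2-SVP in the gas phase. As a shift of its own, going from electronic energy to enthalpy at B3LYP-D3(BJ)/def2-SVP in the gas phase moves the barrier, counted from the reactant at its lowest located minimum, by 0.5 kcal/mol, which counts as about the same.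

The free energy of activation is the free-energy difference between the transition state and the reactant, a quantity in which enthalpy and temperature-weighted entropy both enter. The harmonic treatment yields a 13.5 kcal/mol barrier in free energy (harmonic, 1 atm) above the reactant at its lowest located minimum at ωB97M-V/def2-TZVP//B3LYP-D3(BJ)/def2-SVP in the gas phase. Going from electronic energy to free energy (harmonic, 1 atm) at B3LYP-D3(BJ)/def2-SVP in the gas phase raises the barrier, counted from the reactant at its lowest located minimum, by 1.1 kcal/mol. Treating the low modes after Grimme brings a 13.3 kcal/mol barrier in free energy (low modes after Grimme, 1 atm) above the reactant at its lowest located minimum at ωB97M-V/def2-TZVP//B3LYP-D3(BJ)/def2-SVP in the gas phase. Going from electronic energy to free energy (low modes after Grimme, 1 atm) at B3LYP-D3(BJ)/def2-SVP in the gas phase moves the barrier, counted from the reactant at its lowest located minimum, by 0.9 kcal/mol, which counts as about the same. The standard state is the remaining choice. The harmonic treatment there has a 13.5 kcal/mol barrier in free energy (harmonic, 1 M) above the reactant at its lowest located minimum at ωB97M-V/def2-TZVP//B3LYP-D3(BJ)/def2-SVP in the gas phase. The low-mode treatment there has a 13.3 kcal/mol barrier in free energy (low modes after Grimme, 1 M) above the reactant at its lowest located minimum at ωB97M-V/def2-TZVP//B3LYP-D3(BJ)/def2-SVP in the gas phase.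

Where the step leads comes at the end. The path closes with a -0.8 kcal/mol reaction energy in electronic energy between the minima at the two ends of the path at ωB97M-V/def2-TZVP//B3LYP-D3(BJ)/def2-SVP in the gas phase. The same ends show a -1.4 kcal/mol reaction energy in electronic energy between the minima at the two ends of the path at B3LYP-D3(BJ)/def2-SVP in the gas phase. Beside these stands a 0.0 kcal/mol reaction energy in electronic energy between the separate, relaxed molecules of the two sides at ωB97M-V/def2-TZVP//B3LYP-D3(BJ)/def2-SVP in the gas phase. The blind forecast of 0.0 kcal/mol for the reaction energy in electronic energy between the separate, relaxed molecules of the two sides at ωB97M-V/def2-TZVP//B3LYP-D3(BJ)/def2-SVP in the gas phase is exactly the calculated value and counts as a hit.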